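`[CoH:6]<-1(<-[C-:5]#[O+])(<-[CH2:4]=[CH:1]1COc1ccc2c(c1)CCNCC2)(<-[P:3](c1ccccc1)(c1ccccc1)c1ccccc1)<-[C-]#[O+]`

Next to the cobalt Co6 sit the hydride H6 and the alkene C1-C4, held side-on, and C1 carries an ether-linked tail that ends in a benzazepine. The whole step is drawn here: `[CoH:6]<-1(<-[C-:5]#[O+])(<-[CH2:4]=[CH:1]1COc1ccc2c(c1)CCNCC2)(<-[P:3](c1ccccc1)(c1ccccc1)c1ccccc1)<-[C-]#[O+]>>[Co:6](<-[P:3](c1ccccc1)(c1ccccc1)c1ccccc1)([C@@H:1](COc1ccc2c(c1)CCNCC2)[CH3:4])(<-[C-:5]#[O+])<-[C-]#[O+]`. In the starting complex Co6 holds triphenylphosphine and two carbon monoxide ligands. The atoms that move are H6 and the alkene end C4, while the benzazepine tail keeps all its bonds. What happens here is a hydride shift from cobalt to the end carbon of a bound alkene. C4-H6 forms, and Co6-H6 and Co6-C4 pass into an agostic contact.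

The drawing leaves several matters open. How does the alkene lie against the bond from Co6 to H6? Where does P3 stand relative to H6 as the hydrogen travels? Does H6 leave Co6 entirely after it reaches C4? How far along is the transfer at the transition state, what does it cost in energy, and does the step end above or below its start?

The origin of both geometries and energies is OrbMol v2 (a neural network potential); OrbMol v2 approximates ωB97M-V/def2-TZVPD, and a small network taught at this level on similar steps corrected geometries and energies alike. The arrangement around the metal comes first. The alkene starts turned across the bond from Co6 to H6 and has not fully lined up at the saddle point. At the start P3 stands beside H6 on Co6, and at the end it still stands beside H6.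

The lengths around the travelling hydrogen come next. At the saddle point Co6-H6 measures 1.49 Å; it is 1.47 Å at the start and 1.74 Å at the end. C4-H6 moves from 1.64 Å at the saddle to 1.17 Å at the end. The angle Co6-H6-C4 measures 83° at the transition state, and at the saddle point the angle C1-Co6-H6 comes to 86°. Attention then turns to the carbons of the former alkene. Co6-C4 goes from 2.04 Å at the start to 2.09 Å at the saddle point and to 2.20 Å at the end. At the saddle point C1-C4 measures 1.41 Å; it is 1.40 Å at the start and 1.50 Å at the end, and Co6-C1 is 2.05 Å in the transition structure and 1.96 Å at the end. The carbonyl C5 stays on the metal throughout: Co6-C5 goes from 1.81 Å at the start to 1.78 Å at the saddle and to 1.76 Å at the end. The product as drawn is a cobalt alkyl, with C1 bonded to Co6 and C4 now a methyl group that includes H6. At the end H6 and C4 are held by Co6 in an agostic contact, which the drawing does not show.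

Energies come last. The measure is gas-phase electronic energy, from the starting minimum. The path runs over a saddle point 7.5 kcal/mol above the start. The barrier is that of a single initial conformer. The step ends 2.5 kcal/mol below its start. The electronic energies contain no zero-point energy, while a hydrogen moves in this step. All three points were calculated with paired spins, as a singlet. Forms with the ligands rearranged were not computed. Just this one step of the cycle was calculated. No other reactive group of the molecule was tried. Which carbon ends on cobalt was set by the drawing and not found by the calculation.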